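The forecaster could see the two sides of the reaction, the list of bonds that change, the level and the medium. It could see no number of the calculation: no energy, no length, no bond order. So I begin where it began, with the drawing.

The step as drawn is `C[C:8]1=[C:9](c2ccccn2)[N:7](C)[C:1](=[O:6])[C:2]1=O>>C[C:8](/[C:9](c1ccccn1)=[N:7]/C)=[C:2]=O.[C-:1]#[O+:6]`.

As drawn, from left to right, this step is a loss of carbon monoxide from a pyrrole-2,3-dione to an imidoylketene.

I count the ring of the reactant. It has five atoms. Going round it I meet N7, C1, C2, C8 and C9. C1 carries O6, and C2 carries its own carbonyl oxygen. N7 bears a methyl group, C8 bears another, and C9 bears a pyridyl group. Two bonds break, N7-C1 and C1-C2, and both of them sit at C1. C1 and O6 leave as carbon monoxide. What stays is the chain of C2, C8, C9 and N7. N7-C9 rises to a double bond. C2-C8 rises to a double bond. C8-C9 drops to a single bond. C2 ends as the ketene carbon. I commit to that bookkeeping and move on.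

What did the forecaster make of it? The forecaster reasoned that the link between the two carbonyl carbons would be weak and easy to stretch. It reasoned that N7-C1 would be stiffened as an amide bond by the nitrogen lone pair. The forecaster expected that bond to stretch only moderately. It pictured one bond nearly gone at the saddle point, with the other only beginning to break. The forecaster concluded that the transition state would be central. It reasoned that an amide bond and a carbon-carbon bond would both have to be paid for in one step. It expected the ring to give back little on opening. The gain should come from carbon monoxide and the conjugated product. From all this it guessed a barrier, a length for each breaking bond and a position for the transition state.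

Now I turn to the calculation, and I fix the convention. Here energies are given in free energy (low modes after Grimme, 1 M) at ωB97M-V/def2-TZVP//B3LYP-D3(BJ)/def2-SVP in the gas phase, unless something else is named, and a barrier is counted from the minimum at the reactant end of the path.

What shape does the path take? The path runs in one stage. The saddle point carries a single imaginary frequency of 211i cm-1.

How high does the molecule have to climb? The barrier in free energy (low modes after Grimme, 1 M) above the minimum at the reactant end of the path in the gas phase, always with the saddle point and the minima on both sides as optimised at B3LYP-D3(BJ)/def2-SVP, comes to 47.3 kcal/mol at B3LYP-D3(BJ)/def2-SVP, 41.6 kcal/mol at B3LYP-D3(BJ)/def2-TZVP, 44.1 kcal/mol at M06-2X/def2-TZVP, 50.1 kcal/mol at PBE0-D3(BJ)/def2-TZVP and 43.8 kcal/mol at ωB97M-V/def2-TZVP. The blind forecast of 36.0 kcal/mol for the barrier in free energy (low modes after Grimme, 1 M) above the minimum at the reactant end of the path at ωB97M-V/def2-TZVP//B3LYP-D3(BJ)/def2-SVP in the gas phase lies 7.8 kcal/mol under the calculated value.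

I set the other end of the path beside that. The two ends are separated by a reaction energy of 26.2 kcal/mol in free energy (low modes after Grimme, 1 M) between the minima at the two ends of the path at ωB97M-V/def2-TZVP//B3LYP-D3(BJ)/def2-SVP in the gas phase.

Does the surrounding medium matter? I try a polar one. Going from the gas phase to the SMD (solvation model based on density) continuum model of acetonitrile at B3LYP-D3(BJ)/def2-SVP, in electronic energy, raises the barrier, counted from the reactant at its lowest located minimum, by 5.8 kcal/mol. I try a nonpolar one. Going from the gas phase to the SMD (solvation model based on density) continuum model of toluene at B3LYP-D3(BJ)/def2-SVP, in electronic energy, raises the barrier, counted from the reactant at its lowest located minimum, by 4.3 kcal/mol.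

The energies are done. I go back to the geometry and take the breaking bonds one at a time. The reactant gives me N7-C1 measuring 1.39 Å at the reactant end of the path and C1-C2 measuring 1.56 Å.

What about the amide bond at the saddle point? The optimised structure has N7-C1 measuring 2.11 Å at the transition state. The forecast of 1.70 Å for N7-C1 is 0.41 Å shorter than the calculated value.

Now the link between the two carbonyl carbons. Here the saddle point shows C1-C2 measuring 2.31 Å. The forecast of 2.10 Å for C1-C2 is 0.21 Å shorter than the calculated value.

Lengths are one scale, and I want another. The bond orders are of Wiberg's kind, in the IAO basis and the charges are IAO charges, at B3LYP-D3(BJ)/def2-SVP. I look at the departing carbon: the calculation assigns a charge of 0.37 e on C1 at the reactant end of the path, set against a charge of 0.17 e on C1 at the transition state. Its neighbour in the ring has a charge of 0.30 e on C2 at the reactant end of the path, set against a charge of 0.43 e on C2 at the transition state.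

Now the bonds at the saddle point. The two that break show a bond order of 0.31 for N7-C1 and a bond order of 0.22 for C1-C2. The chain that stays shows a bond order of 1.70 for N7-C9, a bond order of 1.50 for C2-C8 and a bond order of 1.13 for C8-C9. The departing unit has a bond order of 2.33 for C1-O6.

What does the motion over the saddle point look like? Of the stretching of the two breaking bonds in the imaginary mode, N7-C1 makes up 38%. Of the stretching of the two breaking bonds in the imaginary mode, C1-C2 makes up 62%.

How far has each bond come? N7-C1 has covered 75% of the way to its product bond order at the transition state. C1-C2 has covered 75% of the way to its product bond order. On average the two breaking bonds stand at 75% of their change in bond order. The structure has a synchronicity of 1.00 at the transition state. The blind forecast that the transition state would be central does not hold: the transition state is late.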